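The reaction as drawn is `[CH:2]#[N+:8][NH-:9].C[C@@H](C(F)(F)F)[CH:3]=[O:6]>>C[C@@H](C(F)(F)F)[C@@H:3]1[NH:9][N:8]=[CH:2][O:6]1`. Next to the carbonyl carbon C3 of `C[C@H]([CH:3]=[O:6])C(F)(F)F` stands a stereogenic carbon that carries a methyl group, a trifluoromethyl group and a hydrogen. C3 itself bears one hydrogen and a double bond to O6, and the molecule is an aldehyde. The other partner, the nitrile imine `[CH:2]#[N+:8][NH-:9]`, is a chain of three heavy atoms with only hydrogen as a substituent. Its end carbon C2 bears one hydrogen and a triple bond to N8. The middle atom N8 carries a formal positive charge and no hydrogen, and the other end, N9, carries a formal negative charge and one hydrogen.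

As drawn, from left to right, this step is a 1,3-dipolar cycloaddition of a nitrile imine to a carbonyl group.

Two bonds form between the partners. C2-O6 forms between the end carbon of the nitrile imine and the carbonyl oxygen. N9-C3 forms between the end nitrogen of the nitrile imine and the carbonyl carbon. No bond is drawn as broken. Within the nitrile imine, C2-N8, drawn as a triple bond, drops to a double bond. Within the aldehyde, O6-C3 drops to a single bond. The formal charges on N8 and N9 are absent from the product, which is drawn neutral. The methyl group, the trifluoromethyl group and the carbon that carries them lie outside every changing bond.

The product `C[C@H]([C@@H:3]1[NH:9][N:8]=[CH:2][O:6]1)C(F)(F)F` holds a new five-membered ring of C3, O6, C2, N8 and N9, with one oxygen and two nitrogens in it. In that ring C3 is now a stereogenic carbon bearing one hydrogen and the side chain, C2 bears one hydrogen beside its double bond to N8, and N9 bears one hydrogen.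

Both barriers count from the separated molecules, at B3LYP-D3(BJ)/def2-SVP in the gas phase, with geometries and harmonic frequencies of that level; in this class two molecules meet at the saddle point. Zero-point energy is what a molecule's vibrations keep at absolute zero; a barrier takes in its change from starting point to saddle point. A correction of +1.8 kcal/mol leads from 3.1 kcal/mol in electronic energy to 4.9 kcal/mol with zero-point energy. Over 39 counted reactions of the class: a median of +1.4 kcal/mol, +0.8 kcal/mol to +1.9 kcal/mol for four in five. Adding 1.4 kcal/mol to the electronic barrier of each of these reactions gave the one with zero-point energy to within 0.6 kcal/mol in at least four cases in five: the margin to keep. This reaction's own sum, 4.5 kcal/mol, misses the computed 4.9 kcal/mol by 0.4 kcal/mol: inside the margin.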